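`C/[C:8]([CH3:3])=[C:9](\c1ccoc1)[CH:4]=[O:2]`

H3-O2 has to form and H3-C3 has to break in `C/[C:8]([CH3:3])=[C:9](\c1ccoc1)[CH:4]=[O:2]>>C[C:8](=[CH2:3])/[C:9](c1ccoc1)=[CH:4]\[OH:2]`. H3 starts on C3, a methyl carbon attached to C8, and ends on the carbonyl oxygen O2. In the reactant, C8 bears a second methyl group and is double-bonded to C9, while C9 carries the five-membered oxygen-containing ring and the aldehyde carbon C4, which is double-bonded to O2. The atoms between the two ends of the hydrogen's path form the chain C3, C8, C9, C4, O2, and every link in that chain changes as drawn. C3-C8 rises to a double bond, C8-C9 drops to a single bond, C9-C4 rises to a double bond and C4-O2 drops to a single bond. As drawn, from left to right, this step is a [1,5] sigmatropic shift of hydrogen from a methyl group, cis to the carbonyl group, to the oxygen of an enone or enal, giving a dienol.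

The drawing leaves two questions open. How high is the barrier to this step, and how far does that number differ from one level of theory to another? The saddle point and the minima on both sides were optimised at B3LYP-D3(BJ)/def2-SVP, and every further level is a single point on those geometries. The level is B3LYP-D3(BJ)/def2-SVP in the gas phase, the energies are given in electronic energy and a barrier is counted from the reactant at its lowest located minimum, unless something else is named. For the hydrogen's passage from C3 to O2, the calculation finds a barrier that comes to 26.0 kcal/mol in electronic energy above the reactant at its lowest located minimum at B3LYP-D3(BJ)/def2-SVP in the gas phase. The step has an 8.9 kcal/mol reaction energy in electronic energy between the reactant and the product, each at its lowest located minimum at B3LYP-D3(BJ)/def2-SVP in the gas phase.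

The next single point keeps the basis set of the geometry's own level. This single point yields a barrier that comes to 26.1 kcal/mol in electronic energy above the reactant at its lowest located minimum at B3LYP/def2-SVP//B3LYP-D3(BJ)/def2-SVP in the gas phase. In electronic energy in the gas phase, the change from B3LYP-D3(BJ)/def2-SVP to B3LYP/def2-SVP//B3LYP-D3(BJ)/def2-SVP moves the barrier, counted from the reactant at its lowest located minimum, by 0.1 kcal/mol: the two values count as about the same. For the two ends of the step, the same single-point treatment gives a 9.1 kcal/mol reaction energy in electronic energy between the reactant and the product, each at its lowest located minimum at B3LYP/def2-SVP//B3LYP-D3(BJ)/def2-SVP in the gas phase.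

The single point after that brings a functional and a basis set of its own. What barrier belongs to it? The computed answer is a barrier that comes to 29.0 kcal/mol in electronic energy above the reactant at its lowest located minimum at M06-2X/6-311+G(d,p)//B3LYP-D3(BJ)/def2-SVP in the gas phase. In electronic energy in the gas phase, the change from B3LYP-D3(BJ)/def2-SVP to M06-2X/6-311+G(d,p)//B3LYP-D3(BJ)/def2-SVP raises the barrier, counted from the reactant at its lowest located minimum, by 3.0 kcal/mol. The two ends of the step are then separated by a 6.2 kcal/mol reaction energy in electronic energy between the reactant and the product, each at its lowest located minimum at M06-2X/6-311+G(d,p)//B3LYP-D3(BJ)/def2-SVP in the gas phase.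

The remaining level also brings a functional and a basis set of its own. How high does the saddle point stand there? Its single point gives a barrier that comes to 29.1 kcal/mol in electronic energy above the reactant at its lowest located minimum at ωB97M-V/def2-TZVP//B3LYP-D3(BJ)/def2-SVP in the gas phase. In electronic energy in the gas phase, the change from B3LYP-D3(BJ)/def2-SVP to ωB97M-V/def2-TZVP//B3LYP-D3(BJ)/def2-SVP raises the barrier, counted from the reactant at its lowest located minimum, by 3.1 kcal/mol. For the ends of the step, the calculation arrives at a 7.5 kcal/mol reaction energy in electronic energy between the reactant and the product, each at its lowest located minimum at ωB97M-V/def2-TZVP//B3LYP-D3(BJ)/def2-SVP in the gas phase.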